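The bonds to be made and broken can be read off the drawn reaction, `O=C(C1CC1)[CH:6]=[CH2:10].C1CC1[C:1](=[O:9])[O:4][OH:2]>>O=C(C1CC1)[C@@H:6]1[CH2:10][O:2]1.C1CC1[C:1]([OH:9])=[O:4]`. C10-O2 and C6-O2 form, and a ring closes on O2. C10-C6 drops to a single bond. O2-O4 breaks, and O2-H2 breaks as well. H2-O9 forms. O4-C1 rises to a double bond, and C1-O9 drops to a single bond. The cyclopropane ring on each molecule is drawn alike on both sides.

As drawn, from left to right, this step is an epoxidation of an alkene by a peracid (the Prilezhaev reaction).

Where was the saddle point of this step located? The saddle point and the minima on both sides were optimised at B3LYP-D3(BJ)/def2-SVP, and every other level here is a single point on those geometries. The optimised saddle point is s-cis: the non-reacting carbonyl group on C6 has its oxygen on the same side of its bond to C6 as the double bond C10-C6.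

What, then, does each of the other levels do to the barrier, and by how much? For the energies in this text, unless something else is named, an energy here is an electronic energy at B3LYP-D3(BJ)/def2-SVP in the gas phase and a barrier is counted from the separated molecules.

Take the basis set alone, and from B3LYP-D3(BJ)/def2-SVP to B3LYP-D3(BJ)/6-31G(d)//B3LYP-D3(BJ)/def2-SVP the barrier, counted from the separated molecules, falls by 1.8 kcal/mol; both barriers are in electronic energy in the gas phase. The dispersion term goes next, at that same basis set, and from B3LYP-D3(BJ)/def2-SVP to B3LYP/6-31G(d)//B3LYP-D3(BJ)/def2-SVP the barrier, counted from the separated molecules, rises by 3.8 kcal/mol; both barriers are in electronic energy in the gas phase. On to a second functional, at the basis set of the optimisation: from B3LYP-D3(BJ)/def2-SVP to ωB97X-D/def2-SVP//B3LYP-D3(BJ)/def2-SVP the barrier, counted from the separated molecules, rises by 10.4 kcal/mol; both barriers are in electronic energy in the gas phase. With that second functional and a third basis set, from B3LYP-D3(BJ)/def2-SVP to ωB97X-D/6-311+G(d,p)//B3LYP-D3(BJ)/def2-SVP the barrier, counted from the separated molecules, rises by 9.1 kcal/mol; both barriers are in electronic energy in the gas phase.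

How high does the saddle point stand at each of these levels? The level of the optimisation assigns the step a barrier of 16.6 kcal/mol in electronic energy above the separated molecules at B3LYP-D3(BJ)/def2-SVP in the gas phase. With the basis set exchanged, the step has a barrier of 14.8 kcal/mol in electronic energy above the separated molecules at B3LYP-D3(BJ)/6-31G(d)//B3LYP-D3(BJ)/def2-SVP in the gas phase. Next in the same order comes a barrier of 20.4 kcal/mol in electronic energy above the separated molecules at B3LYP/6-31G(d)//B3LYP-D3(BJ)/def2-SVP in the gas phase. The second functional opens with a barrier of 27.0 kcal/mol in electronic energy above the separated molecules at ωB97X-D/def2-SVP//B3LYP-D3(BJ)/def2-SVP in the gas phase. The series closes with a barrier of 25.7 kcal/mol in electronic energy above the separated molecules at ωB97X-D/6-311+G(d,p)//B3LYP-D3(BJ)/def2-SVP in the gas phase.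

At the far end of the path stand `O=C(C1CC1)[C@@H]1CO1` and `O=C(O)C1CC1`. What separates them from the reactants at each level? The level of the optimisation assigns the step a reaction energy that comes to -46.2 kcal/mol in electronic energy between the separate, relaxed molecules of the two sides at B3LYP-D3(BJ)/def2-SVP in the gas phase. In the same order, the next entry is a reaction energy that comes to -44.6 kcal/mol in electronic energy between the separate, relaxed molecules of the two sides at B3LYP-D3(BJ)/6-31G(d)//B3LYP-D3(BJ)/def2-SVP in the gas phase. After it stands a reaction energy that comes to -44.5 kcal/mol in electronic energy between the separate, relaxed molecules of the two sides at B3LYP/6-31G(d)//B3LYP-D3(BJ)/def2-SVP in the gas phase. The second functional contributes a reaction energy that comes to -52.2 kcal/mol in electronic energy between the separate, relaxed molecules of the two sides at ωB97X-D/def2-SVP//B3LYP-D3(BJ)/def2-SVP in the gas phase. The series closes with a reaction energy that comes to -51.1 kcal/mol in electronic energy between the separate, relaxed molecules of the two sides at ωB97X-D/6-311+G(d,p)//B3LYP-D3(BJ)/def2-SVP in the gas phase.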